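`C/[CH:7]=[N+:1](/C)[O-:5].C[C:4](C)=[CH:8]OC(F)(F)F`

Five atoms make up the ring in which the bonds change at the saddle point: C7, N1, O5, C4 and C8. They come from two molecules, and the step as drawn runs `C/[CH:7]=[N+:1](/C)[O-:5].C[C:4](C)=[CH:8]OC(F)(F)F>>C[C@@H:7]1[N:1](C)[O:5][C:4](C)(C)[C@H:8]1OC(F)(F)F`. As drawn, from left to right, this step is a 1,3-dipolar cycloaddition of a nitrone to an alkene.

Read the left side atom by atom. In the nitrone, C7 carries a methyl group and a hydrogen and is doubly bonded to N1. N1 carries a methyl group of its own and the positive charge, and O5 on N1 carries the negative charge. In the alkene, C4 carries two methyl groups and is doubly bonded to C8, and C8 carries a hydrogen and the trifluoromethoxy group. Two bonds form, C7-C8 and O5-C4. C7-N1 drops to a single bond, and C8-C4 drops to a single bond. The product is a neutral ring of five atoms, with N1 and O5 bonded to each other. The transition state is endo, with the trifluoromethoxy group as the reference group.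

The saddle point and the minima on both sides were optimised at B3LYP-D3(BJ)/def2-SVP, and every other level here is a single point on those structures. How far does the barrier shift on going to B3LYP-D3(BJ)/def2-TZVP, and how far on going to ωB97M-V/def2-TZVP? What height does each level give, and what reaction energy?

Here the level is B3LYP-D3(BJ)/def2-SVP in the gas phase, energies are told in electronic energy and a barrier is measured from the separated molecules, save where something else is named. Take the basis set alone: from B3LYP-D3(BJ)/def2-SVP to B3LYP-D3(BJ)/def2-TZVP//B3LYP-D3(BJ)/def2-SVP the barrier, counted from the separated molecules, rises by 6.8 kcal/mol; both barriers are in electronic energy in the gas phase. Now a new functional joins that basis set: from B3LYP-D3(BJ)/def2-SVP to ωB97M-V/def2-TZVP//B3LYP-D3(BJ)/def2-SVP the barrier, counted from the separated molecules, rises by 5.8 kcal/mol; both barriers are in electronic energy in the gas phase.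

With the shifts in hand, the heights of the climb come level by level. Taking the levels in the same order, the saddle point has a barrier that comes to 9.7 kcal/mol above the separated molecules, in electronic energy at B3LYP-D3(BJ)/def2-SVP in the gas phase. Next stands a barrier that comes to 16.5 kcal/mol above the separated molecules, in electronic energy at B3LYP-D3(BJ)/def2-TZVP//B3LYP-D3(BJ)/def2-SVP in the gas phase. The last entry is a barrier that comes to 15.5 kcal/mol above the separated molecules, in electronic energy at ωB97M-V/def2-TZVP//B3LYP-D3(BJ)/def2-SVP in the gas phase.

Now the two ends of the step: the ring product against the nitrone and the alkene. In the same order of levels, the step has a reaction energy that comes to -32.0 kcal/mol between the separate, relaxed molecules of the two sides, in electronic energy at B3LYP-D3(BJ)/def2-SVP in the gas phase. Next stands a reaction energy that comes to -23.6 kcal/mol between the separate, relaxed molecules of the two sides, in electronic energy at B3LYP-D3(BJ)/def2-TZVP//B3LYP-D3(BJ)/def2-SVP in the gas phase. The last entry is a reaction energy that comes to -36.1 kcal/mol between the separate, relaxed molecules of the two sides, in electronic energy at ωB97M-V/def2-TZVP//B3LYP-D3(BJ)/def2-SVP in the gas phase.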